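Student: Which bonds change when this furan compound with two linked sulfur atoms splits into two molecules?

Tutor: Take the groups first, in `C[S@:3](=[O:7])[S:1][CH2:9]c1ccoc1>>C[S:3][OH:7].c1cc([CH:9]=[S:1])co1`. S3 is a stereocentre bearing a methyl group, the doubly bonded O7 and S1. S1 has two neighbours, S3 and C9. C9 is a methylene carbon: it bears S1, H9, a second hydrogen and a furan ring, joined through a ring carbon that is not bonded to the ring oxygen. The chain O7, S3, S1, C9, H9 links the oxygen to the hydrogen it takes up. As drawn, from left to right, this step is a syn elimination of a thiosulfinate over five centres, giving a thiocarbonyl compound and a sulfenic acid. The C9-H9 bond breaks, the S1-S3 bond breaks, and H9 forms a new bond to O7. In the sulfenic acid `C[S:3][OH:7]`, S3-O7 drops to a single bond, and S3 now bears the methyl group and O7. In the thiocarbonyl compound `[S:1]=[CH:9]c1ccoc1`, C9-S1 rises to a double bond, and C9 now bears the furan ring and one hydrogen.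

One level throughout, B3LYP-D3(BJ)/def2-SVP, gas phase, geometries and harmonic frequencies included; in this class one molecule passes through the saddle point; each barrier is taken from the reactant at its lowest located minimum. No vibration is ever at rest; what all of them keep at absolute zero is the zero-point energy, and its change enters the barrier. The correction of -3.6 kcal/mol carries this step's electronic barrier, 15.9 kcal/mol, to the barrier with zero-point energy, 12.3 kcal/mol. 96 of this class's steps give a median correction of -3.5 kcal/mol; their middle four fifths span -3.9 kcal/mol to -3.3 kcal/mol; the step told here lies inside that range. For a further step of the class: its electronic barrier less 3.5 kcal/mol, margin 0.4 kcal/mol: enough in at least four of five counted steps. What the median correction gives here, 12.4 kcal/mol, misses the computed 12.3 kcal/mol by 0.1 kcal/mol: inside the margin. The def2-SVP basis is too small for the bonds of oxidised sulfur. With the geometries unchanged, a better level, ωB97M-V/def2-TZVP, gives this step an electronic barrier of 26.9 kcal/mol.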